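In the reaction `CC[C:2]#[N+:6][CH2-:4].C[C:1]#[C:8]C(F)(F)F>>CC[C:2]1=[N:6][CH2:4][C:8](C(F)(F)F)=[C:1]1C`, an ethyl group sits on C2 and two hydrogens on C4, and N6 stands between these two carbons, with a formal positive charge on N6 and a formal negative charge on C4. N6 is triply bonded to C2 and singly bonded to C4. In the second molecule a methyl group sits on C1 and a trifluoromethyl group on C8, and a triple bond joins these two carbons, neither of which bears a hydrogen. As drawn, from left to right, this step is a 1,3-dipolar cycloaddition of a nitrile ylide to an alkyne. The two end carbons of the ylide are the atoms that bond to the alkyne: C2 joins C1 in the new bond C2-C1, and C4 joins C8 in the new bond C4-C8. Two bonds form in this way. The product is an uncharged five-membered ring of C2, N6, C4, C8 and C1, with a carbon-nitrogen double bond at C2, a methylene group at C4, and a double bond between C1 and C8. Both barriers are electronic energies in the gas phase, counted from the complex of the two partners, on geometries from B3LYP-D3(BJ)/def2-SVP. The barrier of this step: 8.8 kcal/mol at B3LYP/def2-SVP; 6.5 kcal/mol at B3LYP-D3(BJ)/def2-SVP; the move, -2.3 kcal/mol. In its class the 61 steps computed alike have a median move of -1.7 kcal/mol; eight of ten of those steps lie between -2.8 kcal/mol and +0.2 kcal/mol: this step lies inside that span. The class's median move, -1.7 kcal/mol, is smaller than the allowance, so it is the allowance that counts; the barrier at B3LYP-D3(BJ)/def2-SVP of a next step computed alike is estimated by its barrier at B3LYP/def2-SVP with the class's median added, give or take 1.9 kcal/mol: among the steps counted the allowance covered eight of ten or more. Before anything is added, this step's two barriers stand 2.3 kcal/mol apart; the median puts the sum at 7.1 kcal/mol, a distance of 0.6 kcal/mol: within the allowance. This step belongs to the 61 steps counted.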